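The groups flanking the biaryl bond are what I want you to look at first on this compound: `N(/N=[CH:3]/[c:9]1[c:5](-[c:4]2[c:6](cc(F)c[cH:7]2)[O:2]C)[cH:10]ccc1)CCN1CCC[C@@H](C(O)=O)C1`. Around C4-C5, C7 bears a hydrogen, C6 bears a methoxy group, C10 bears a hydrogen and C9 bears an alkene or imine carbon. The ring with the methoxy group also carries a fluorine. On the other ring, the imine carbon at C9 leads through a second nitrogen and an ethylene link to a piperidine ring, and the piperidine carbon bearing the carboxylic acid is a stereocentre. The origin of both geometries and energies is OrbMol v2, which is a neural network potential. Now take the hinge and follow what swings around it. What happens here is the passage of two joined aromatic rings through one plane. Going through the plane brings C6 past C10 and C7 past C9.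

The drawing leaves several things open. How far do the ring planes travel on the way through, and how near to a single plane do they come? What gap is left between O2 and H10 as the methoxy oxygen goes by, and between H7 and H3 on the other edge? Does the hinge bond stretch, and does the angle at C4 open? What does the passage cost, and do the start and end forms sit level?

At the transition state the angle between the two ring planes comes to 4°; it is about 65° in the form it leaves and about 60° in the form it reaches. At the transition state the dihedral angle C6-C4-C5-C9 comes to 174°. At the saddle point, where C6 meets C10, O2···H10 is down to 1.96 Å. At the transition state, where C7 meets C9, H7···H3 is down to 1.94 Å. The potential was trained to match ωB97M-V with def2-TZVPD. The hinge itself is the next thing to read. C4-C5 moves from 1.49 Å through 1.51 Å at the saddle point to 1.49 Å. The angle C7-C4-C5 moves from 120° in the form it leaves to 121° at the transition state and to 121° in the form it reaches. That leaves the energies. Numbers mean gas-phase electronic energy, measured from the starting form. The turn costs a barrier of 14.9 kcal/mol. One starting conformer underlies the barrier. End minus start comes to 0.3 kcal/mol, and the two count as level. Only this passage was computed, not the one that brings C6 past C9.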